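The reaction is `CN(C)/[CH:1]=[CH:10]/C#N.C[C:6](=[O:2])[O:8][OH:7]>>CN(C)[C@@H:1]1[C@@H:10](C#N)[O:7]1.C[C:6]([OH:2])=[O:8]`. In the alkene `CN(C)/[CH:1]=[CH:10]/C#N` the two carbons of the double bond carry different groups: C1 bears a dimethylamino group, C10 a cyano group, and each bears one hydrogen. In the peracid `C[C:6](=[O:2])[O:8][OH:7]` the carbon C6 carries a methyl group, the carbonyl oxygen O2 and the oxygen O8. O8 is joined to the terminal oxygen O7, and O7 carries H7. The products are a three-membered ring of two carbons and one oxygen, `CN(C)[C@H:1]1[O:7][C@@H:10]1C#N`, and the acid `C[C:6](=[O:8])[OH:2]`. To get there, C1-O7 forms, C10-O7 forms and H7-O2 forms, while O7-H7 breaks and O7-O8 breaks.

From the structures alone a forecaster expected the amino lone pair to push electron density toward C10 and the cyano group to pull it the same way. The forecaster reasoned that such an alkene would be very reactive toward the peracid oxygen, so that the barrier should be low. It reasoned that the peroxide bond would stretch as soon as a carbon-oxygen contact develops, since that cleavage was thought to be what makes O7 electrophilic. The hydrogen was expected to stay on O7 until the departing carboxylate had become basic enough to take it, so the peroxide bond should change before the bond to hydrogen. The forecaster pictured a transition state midway along the bond changes. The descent was expected to come in two parts, oxygen transfer and peroxide cleavage and then the proton shift and the closure at C1.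

Two conventions are needed for the computed path. On energies, what follows is electronic energy at B3LYP-D3(BJ)/def2-SVP in the gas phase wherever nothing else is named, with each barrier counted from the complex of the two partners. On the bonds, by bond order is meant the Wiberg bond order in the IAO basis, by charge the IAO charge.

The place to look is the top of the profile, with attention to the two distances from O7 to carbon, to the peroxide bond and to the position of H7 between its two oxygens: 18% into the stretch of the path in which the bonds change, the electronic energy at B3LYP-D3(BJ)/def2-SVP in the gas phase stands at 15.7 kcal/mol above the complex of the two partners; C1-O7 is 2.41 Å long (bond order 0.09), C10-O7 is 2.05 Å long (0.33), H7-O2 is 1.69 Å long (0.12), O7-H7 is 0.99 Å long (0.75), O7-O8 is 1.83 Å long (0.51). As for the saddle point, the transition state lies at 18% of the stretch of the path in which the bonds change. The climb comes out as a barrier of 15.7 kcal/mol in electronic energy above the complex of the two partners at B3LYP-D3(BJ)/def2-SVP in the gas phase. A single-point calculation on the same geometries yields a barrier of 25.2 kcal/mol in electronic energy above the complex of the two partners at ωB97M-V/def2-TZVP//B3LYP-D3(BJ)/def2-SVP in the gas phase. Regarding the height, the blind forecast of 11.0 kcal/mol for the barrier in electronic energy above the complex of the two partners at B3LYP-D3(BJ)/def2-SVP in the gas phase lies 4.7 kcal/mol under the calculated value. As to where the saddle point sits among the bond changes, the blind forecast that the transition state would be central does not hold: judged by how far the bond changes have come, the transition state is early.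

How do the two carbon-oxygen contacts compare at this geometry? C10-O7 is further along than C1-O7 at the transition state. The hydrogen is the next thing to ask about: at the transition state, O7-H7 is less advanced than O7-O8.

Beyond the saddle point the question is in which sequence the remaining changes come. For the peroxide bond, O7-O8 is half changed at 19% of the stretch of the path in which the bonds change, and for the hydrogen on O7, O7-H7 is half changed at 67% of that stretch. The blind forecast that O7-O8 would change before O7-H7 along the path holds: along the path O7-H7 lags behind O7-O8. On the handover of the hydrogen between its two oxygens, along the path H7-O2 and O7-H7 change together. For the ring, along the path C10-O7 changes before C1-O7. The form of the descent: the blind forecast that the path would run in two stages holds: the path runs in two stages through a single transition state, with no minimum between them.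

What remains is the product end of the path, where the ring bond at C1 and the new bond of H7 to O2 are the things to inspect: 98% into the stretch of the path in which the bonds change, the electronic energy at B3LYP-D3(BJ)/def2-SVP in the gas phase stands at 29.6 kcal/mol below the complex of the two partners; C1-O7 is 1.70 Å long (bond order 0.61), C10-O7 is 1.39 Å long (0.96), H7-O2 is 1.00 Å long (0.70), O7-H7 is 1.57 Å long (0.16), O7-O8 is 2.82 Å long (0.00).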